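Student: Which bonds change in this step, and how far, and which way, is its reaction energy corrected?

Tutor: Start with the groups on the reacting atoms in the step as drawn, `C/[N+:9]([CH2-:7])=[CH:3]/C#N.FC(F)(F)C(F)(F)[CH:4]=[CH2:2]>>C[N:9]1[CH2:7][CH2:2][C@@H:4](C(F)(F)C(F)(F)F)[C@H:3]1C#N`. The step drawn here, read from left to right, is a 1,3-dipolar cycloaddition of an azomethine ylide to an alkene. The ylide is `C/[N+:9]([CH2-:7])=[CH:3]/C#N`. Its carbon C3 carries a cyano group and one hydrogen, and a double bond joins it to N9, which carries a methyl group and a formal positive charge. The other end of the ylide, C7, is a methylene carbon with a formal negative charge. The alkene is `FC(F)(F)C(F)(F)[CH:4]=[CH2:2]`. Its carbon C4 carries a pentafluoroethyl group and one hydrogen, and its double bond runs to C2, a terminal methylene carbon. The product is `C[N:9]1[CH2:7][CH2:2][C@@H:4](C(F)(F)C(F)(F)F)[C@H:3]1C#N`, one neutral molecule with a five-membered ring that holds one nitrogen. Two bonds form: C3-C4 joins the carbon with the cyano group to the carbon with the pentafluoroethyl group, and C7-C2 joins the two methylene ends. C4-C2 drops to a single bond. The carbon-nitrogen double bond of the ylide is a single bond in the product, and the formal charges on N9 and C7 are gone. No bond between two atoms breaks. C3 and C4 are stereocentres in the product, each drawn with a defined configuration.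

In this class two molecules become one; each reaction energy is the difference between the separate, relaxed molecules of the two sides: what the product side has, less what the reactant side has; the level is B3LYP-D3(BJ)/def2-SVP in the gas phase, for geometries and harmonic frequencies too. The electronic reaction energy of this step, -59.2 kcal/mol, becomes -53.9 kcal/mol with zero-point energy: the correction amounts to +5.3 kcal/mol. Every vibration keeps some energy even at absolute zero, its zero-point energy; one molecule made from two has more vibrations than the two had together. For the 22,029 computed steps of whatever class in which two molecules become one, the largest with 28 non-hydrogen atoms, the median of the corrections is +4.5 kcal/mol and four in five fall between +3.4 kcal/mol and +5.6 kcal/mol; without a class to go by, the estimate is the electronic reaction energy plus 4.5 kcal/mol, give or take 1.1 kcal/mol. That count is mostly of cycloadditions, though, and a whole class of any kind can lie outside its margin. Counting this class alone, 449 steps give a median correction of +5.2 kcal/mol, four in five between +4.6 kcal/mol and +6.3 kcal/mol; this step lies inside that range. On a further step of the class the estimate of the reaction energy with zero-point energy is its electronic reaction energy plus 5.2 kcal/mol, give or take 1.1 kcal/mol, as far as that range reaches from the median; the margins told here describe the correction's spread, not the reaction energy's accuracy. For this step the count of molecules alone leads to -54.7 kcal/mol, the calculation to -53.9 kcal/mol: a gap of 0.8 kcal/mol, inside the count's margin of 1.1 kcal/mol. By the class's median, -59.2 kcal/mol plus 5.2 kcal/mol, the estimate for this step is -54.0 kcal/mol: a gap of 0.1 kcal/mol to the computed -53.9 kcal/mol, inside the class's margin of 1.1 kcal/mol; on this step the class's rule is the closer of the two.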